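Here is today's case, so read it with me: `C[CH2:5][CH3:9].NC(O)[C:1]#[CH:8]>>C[CH:5]=[CH2:9].NC(O)[CH:1]=[CH2:8]`. Begin with what sits on the reacting atoms. The first molecule is a three-carbon chain. C5 is its middle carbon: it carries a methyl group, the hydrogen H5 and one further hydrogen, and it is joined to C9. C9 is an end of the chain, and H9 is one of its hydrogens. The second molecule is a terminal alkyne. C1 is its inner carbon, and next to C1 stands a carbon that bears an amino group and a hydroxy group. C8 is the outer carbon, with one hydrogen of its own.

What has to happen, going by the two sides of the arrow? Two bonds form, C1-H5 and C8-H9. Two bonds break, C5-H5 and C9-H9. C5-C9 rises to a double bond, and C1-C8, drawn as a triple bond on the left, is drawn as a double bond on the right. So the three-carbon chain passes two hydrogens to the alkyne. Now count the atoms that take part, C5, H5, C1, C8, H9 and C9: at the transition state the reacting atoms form a ring of six atoms.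

Before any calculation, what might one expect from these structures? The forecaster pictured both hydrogens moving through one cyclic arrangement, so the path should run in one stage. How would the two bonds at H9 relate? The forecaster reasoned that C9-H9 would have to be activated before C8-H9 could tighten, so C9-H9 should change earlier. Where should the transition state sit? The forecaster reasoned that the cost of taking hydrogen from the alkane would be roughly paid back by turning the triple bond into a double bond, so the transition state should lie near the midpoint. And how high should the barrier be? The forecaster reasoned that the height should come from breaking two carbon-hydrogen bonds of an unactivated alkane in one motion with no catalyst, and it guessed a figure from that.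

Now let us walk the path with the calculation. Unless something else is named, an energy here is an electronic energy at B3LYP-D3(BJ)/def2-SVP in the gas phase, and a barrier is counted from the complex of the two partners. By bond order is meant the Wiberg bond order in the IAO basis, by charge the IAO charge. Start with the four bonds that involve the two moving hydrogens. At 2% of the stretch of the path in which the bonds change the electronic energy at B3LYP-D3(BJ)/def2-SVP in the gas phase is 19.6 kcal/mol above the complex of the two partners, with C1-H5 at 1.87 Å (bond order 0.06), C8-H9 at 1.92 Å (0.05), C5-H5 at 1.11 Å (0.89), C9-H9 at 1.10 Å (0.91).

Where does the top of the climb lie? The transition state comes at 47% of the stretch of the path in which the bonds change. The blind forecast that the transition state would be central holds: judged by how far the bond changes have come, the transition state is central.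

How high is that top? The calculation arrives at a barrier in electronic energy above the complex of the two partners at B3LYP-D3(BJ)/def2-SVP in the gas phase that comes to 41.3 kcal/mol. Right beside it stands a barrier in electronic energy above the complex of the two partners at ωB97M-V/def2-TZVP//B3LYP-D3(BJ)/def2-SVP in the gas phase that comes to 49.0 kcal/mol. Turning to the height, the blind forecast of 55.0 kcal/mol for the barrier in electronic energy above the complex of the two partners at B3LYP-D3(BJ)/def2-SVP in the gas phase lies 13.7 kcal/mol over the calculated value.

Step now to the point just past the top, and read the same four bonds again. At 49% of the stretch of the path in which the bonds change the electronic energy at B3LYP-D3(BJ)/def2-SVP in the gas phase is 41.0 kcal/mol above the complex of the two partners, with C1-H5 at 1.34 Å (bond order 0.47), C8-H9 at 1.40 Å (0.45), C5-H5 at 1.37 Å (0.45), C9-H9 at 1.35 Å (0.50). Note that the point at 49% of that stretch is not the path's end: its energy stands 58.3 kcal/mol above the minimum at the product end of the path. The calculation gives a -17.3 kcal/mol reaction energy in electronic energy between the minima at the two ends of the path at B3LYP-D3(BJ)/def2-SVP in the gas phase. At this level the cost of taking hydrogen from the alkane is more than paid back, so the reaction runs further downhill than the forecaster guessed.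

Do the bonds change together, or one after the other? Along the path C1-H5 and C8-H9 change together, and along the path C5-H5 and C9-H9 change together. What about the two bonds that share H9? C9-H9 reaches half of its change at 50% of the stretch of the path in which the bonds change, and C8-H9 reaches half of its change at 50% of that stretch. On their timing, the blind forecast that C9-H9 would change before C8-H9 along the path stays open: the calculation does not settle it. And the path as a whole? The forecast that the path would run in one stage holds: along the path the bonds change in one stage.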